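Note to self on this step. The forecaster could see the structures, the bonds that change, the level and the medium, and it could see no number of the calculation. The step as drawn: `CO/[CH:4]=[CH:5]/[CH:6]=[CH2:1].O=C1C=CC(=O)[CH:3]=[C:2]1Cl>>CO[C@@H:4]1[CH:5]=[CH:6][CH2:1][C@:2]2(Cl)C(=O)C=CC(=O)[C@H:3]12`. As drawn, from left to right, this step is a Diels-Alder reaction. Partner A is `[CH2:1]=[CH:6]/[CH:5]=[CH:4]/OC`, which bears C1, C4, C5 and C6, and partner B is `O=C1C=CC(=O)[C:2](Cl)=[CH:3]1`, which bears C2 and C3.

First, what the drawing alone gives. Two bonds form, C1-C2 and C4-C3. The new six-membered ring holds C1, C2, C3, C4, C5 and C6. C2 bears the chlorine, C3 bears a hydrogen and C4 bears the methoxy group. Each of C2 and C3 is joined to a carbonyl carbon of the ring of partner B. In the drawn product C6-C5 rises to a double bond, while C1-C6 and C5-C4 drop to single bonds. C2-C3 drops to a single bond as well.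

The forecaster reasoned that the methoxy group on C4 would push electron density towards C1. It thought C1 would then be the nucleophilic end of partner A. The forecaster reasoned that the chlorine would make C2 the more electrophilic carbon of partner B. From that pairing the forecaster expected C1-C2 to be short at the transition state. The forecaster expected C4-C3 to stay long, with the methoxy group holding C4 back. The forecaster concluded that the transition state would be early, with only one strong bond in place and an exothermic ring closure ahead. The forecaster judged the pair strongly activated and expected a barrier to match.

Now the calculation, starting with the geometry. The optimised transition state has a C1-C2 distance of 2.07 Å at the transition state; the forecast of 2.12 Å for C1-C2 turned out 0.05 Å too long, which counts as a hit. The other forming bond has a C4-C3 distance of 2.37 Å. The forecast of 2.68 Å for C4-C3 turned out 0.31 Å too long. As a yardstick for those two lengths I note a C1-C2 distance of 1.53 Å at the product end of the path and a C4-C3 distance of 1.54 Å.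

Next comes the bonding itself. The bond orders are of Wiberg's kind, in the IAO basis and the charges are IAO charges, at B3LYP-D3(BJ)/def2-SVP. The two new bonds carry a C1-C2 bond order of 0.47 at the transition state and a C4-C3 bond order of 0.27. Along the chain of partner A the calculation has a C6-C5 bond order of 1.48, a C1-C6 bond order of 1.36 and a C5-C4 bond order of 1.34. In the ring of partner B there is a C2-C3 bond order of 1.33. How far have the new bonds come? C1-C2 has made 45% of its change in bond order, and C4-C3 has made 27% of its change in bond order. The two forming bonds have made 36% of their change in bond order on average. The blind forecast that the transition state would be early holds: this is an early transition state.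

The frontier orbitals are next on my list. Partner A brings the HOMO of partner A at -5.7 eV at B3LYP-D3(BJ)/def2-SVP and the LUMO of partner A at -0.6 eV at B3LYP-D3(BJ)/def2-SVP. Partner B brings the HOMO of partner B at -7.7 eV at B3LYP-D3(BJ)/def2-SVP and the LUMO of partner B at -3.9 eV at B3LYP-D3(BJ)/def2-SVP. Across the pair, the gap from the HOMO of partner B to the LUMO of partner A at B3LYP-D3(BJ)/def2-SVP, 7.2 eV, is larger than the gap from the HOMO of partner A to the LUMO of partner B at B3LYP-D3(BJ)/def2-SVP, 1.8 eV.

For the energies, here the level is ωB97M-V/def2-TZVP//B3LYP-D3(BJ)/def2-SVP in the gas phase, energies are told in electronic energy and a barrier is measured from the separated molecules, save where something else is named. Bending the two molecules into their transition-state shapes has a price: the electronic distortion energy of partner A at B3LYP-D3(BJ)/def2-SVP in the gas phase, 25.2 kcal/mol, is larger than that of partner B, 15.1 kcal/mol. Against that price stands an electronic interaction energy of -35.4 kcal/mol between the two distorted partners at the transition state at B3LYP-D3(BJ)/def2-SVP in the gas phase. For the step from end to end the calculation gives a reaction energy of -40.8 kcal/mol at ωB97M-V/def2-TZVP//B3LYP-D3(BJ)/def2-SVP in the gas phase, in electronic energy, between the separate, relaxed molecules of the two sides. Two barriers go into these notes. The one from the geometry level is a barrier of 4.8 kcal/mol at B3LYP-D3(BJ)/def2-SVP in the gas phase, in electronic energy, above the separated molecules. The one to remember is a barrier of 12.1 kcal/mol at ωB97M-V/def2-TZVP//B3LYP-D3(BJ)/def2-SVP in the gas phase, in electronic energy, above the separated molecules; the blind forecast of 12.0 kcal/mol for the barrier in electronic energy above the separated molecules at ωB97M-V/def2-TZVP//B3LYP-D3(BJ)/def2-SVP in the gas phase turned out 0.1 kcal/mol too low, which counts as a hit.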